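`C=C[N:7]=[N+:3]=[N-:5].CC[C:1](C)=[CH2:8]`

Two bonds have to be made: N7-C1 forms and N5-C8 forms. No bond of the drawn structures is broken outright. The partners are the vinyl azide `C=C[N:7]=[N+:3]=[N-:5]` and the alkene `CC[C:1](C)=[CH2:8]`, and what comes out is `C=C[N:7]1[N:3]=[N:5][CH2:8][C@:1]1(C)CC`.

What do the drawings say about the atoms involved? N7 is the azide nitrogen that carries the vinyl group, N3 is the central nitrogen with the formal positive charge, and N5 is the terminal nitrogen with the formal negative charge. In the alkene, C1 carries a methyl and an ethyl group, while C8 is the methylene end. In the product N7 is joined to C1 and N5 to C8, so a ring closes. That ring has five members, with N3 between the two nitrogens that have found a carbon.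

What happens to the bonds that stay? C1-C8 drops to a single bond. N7-N3 drops to a single bond as well. C1 ends with four different neighbours in the product and is drawn as a stereocentre.

Three things are open. How high is the climb? Where on the path does the saddle point stand? And how do the two new bonds look at chosen points between the reactant end and the product end?

Two conventions are needed for what comes next. For the energies, the level is B3LYP-D3(BJ)/def2-SVP in the gas phase and the energies are given in electronic energy, unless something else is named; a barrier is counted from the complex of the two partners. For the bonds, by bond order is meant the Wiberg bond order in the IAO basis, by charge the IAO charge.

Do the bond changes come in separate portions or as one? In the calculation, along the path the bonds change in one stage.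

The place to look on the reactant side is the pair of gaps between the azide ends and the alkene carbons. There, 27% into the stretch of the path in which the bonds change, the electronic energy at B3LYP-D3(BJ)/def2-SVP in the gas phase stands at 16.9 kcal/mol above the complex of the two partners; N7-C1 is 2.36 Å long (bond order 0.14), N5-C8 is 2.31 Å long (0.20).

Where is the top? The computed path shows that the transition state lies at 42% of the stretch of the path in which the bonds change. The reacting atoms form a ring of five atoms there, and judged by how far the bond changes have come, the transition state is early.

How high is that top? The climb comes out as a barrier in electronic energy above the complex of the two partners at B3LYP-D3(BJ)/def2-SVP in the gas phase that comes to 18.7 kcal/mol. A second treatment of the same geometries yields a barrier in electronic energy above the complex of the two partners at ωB97M-V/def2-TZVP//B3LYP-D3(BJ)/def2-SVP in the gas phase that comes to 24.6 kcal/mol.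

Where does each new bond pass the midpoint of its change? For the bond to the substituted carbon, N7-C1 reaches half of its change at 60% of the stretch of the path in which the bonds change. For the bond to the methylene end, N5-C8 reaches half of its change at 50% of that stretch.

What remains is the product side of the top, where the same two contacts and the energy are worth another look. On that side, 76% into the stretch of the path in which the bonds change, the electronic energy at B3LYP-D3(BJ)/def2-SVP in the gas phase stands at 4.6 kcal/mol above the complex of the two partners; N7-C1 is 1.92 Å long (bond order 0.64), N5-C8 is 1.66 Å long (0.86).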